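`CC[C@@:1]1(c2ccc(Cl)cc2)[CH2:6][C:5](=O)[O:7]1>>CC[C:1](c1ccc(Cl)cc1)=[CH2:6].O=[C:5]=[O:7]`

`CC[C@@:1]1(C2CCCC2)[CH2:6][C:5](=O)[O:7]1>>CC[C:1](C1CCCC1)=[CH2:6].O=[C:5]=[O:7]`

The two reactions drawn here belong to one class: read from left to right, each is a loss of carbon dioxide from a beta-lactone ([2+2] cycloreversion to an alkene).

In both reactions the reacting core is the same four-membered ring, made of C1, C6, C5 and O7. C5 is the carbonyl carbon of the lactone, C6 is a methylene carbon, and O7 is the ring oxygen, bonded to C5 and C1. C1 is a quaternary carbon: besides its two ring bonds it carries an ethyl group, common to both members, and one other group. Two ring bonds break, C6-C5 and C1-O7. C6-C1 rises to a double bond. O7-C5 rises to a double bond. The one group that is changed stands on C1, directly on a reacting atom, which gives up its bond to O7. In the 4-chlorophenyl member that group is a benzene ring joined to C1 through one ring carbon, with chlorine at the para position. In the cyclopentyl member it is a saturated five-membered carbon ring, also joined to C1 through one ring carbon. The products are carbon dioxide, built from C5, O7 and the carbonyl oxygen, and an alkene with a terminal methylene at C6, in which C1 keeps the ethyl group and the member's own group.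

Gaps of 1.0 kcal/mol or less are left uncalled; a barrier means, for both members, the height above the reactant at its lowest located minimum; each structure is the one optimised at B3LYP-D3(BJ)/def2-SVP, whatever the level of its energy; electronic energy and the gas phase apply to every barrier here.

The 4-chlorophenyl member's barrier stands at 38.4 kcal/mol and the cyclopentyl member's at 36.9 kcal/mol at M06-2X/def2-TZVP: the cyclopentyl member has the lower barrier, by 1.5 kcal/mol.

At ωB97M-V/def2-TZVP the calculation gives 38.5 kcal/mol for the 4-chlorophenyl member and 36.6 kcal/mol for the cyclopentyl member: the two lie 1.9 kcal/mol apart, and the cyclopentyl member has the lower barrier.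

Between M06-2X/def2-TZVP and ωB97M-V/def2-TZVP the two barriers move by +0.1 kcal/mol (the 4-chlorophenyl member) and -0.3 kcal/mol (the cyclopentyl member): the gap (the cyclopentyl member's barrier less the 4-chlorophenyl member's) goes from -1.5 kcal/mol to -1.9 kcal/mol and so moves by 0.4 kcal/mol.

Taking the counted pairs of the class together, 196 pairs of 106 reactions, a barrier's move has a median size of 0.6 kcal/mol, a gap's move one of 0.3 kcal/mol, and eight of ten gaps move by no more than 0.5 kcal/mol; counted over the 145 pairs whose gap is called at M06-2X/def2-TZVP: the same order at ωB97M-V/def2-TZVP in 139, the other order in none, too close to call in 6; this pair is among those counted.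

Should a further pair of this class come up, the estimate of the gap at ωB97M-V/def2-TZVP is the gap at M06-2X/def2-TZVP, to within 0.5 kcal/mol in eight cases of ten; a barrier by itself moves by 0.6 kcal/mol in the median, at least twice as far as a gap (0.3 kcal/mol); the 0.5 kcal/mol comes from the spread of the gaps' moves and says nothing of the error of either level.

The gap of this pair moves by 0.4 kcal/mol, which lies within the 0.5 kcal/mol that covers eight cases of ten; the cyclopentyl member has the lower barrier at M06-2X/def2-TZVP and at ωB97M-V/def2-TZVP alike: the order holds.

How often such an estimate holds was counted on some computed cases of the class; for further cases it may hold less often.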